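`C[NH:4][OH:11].C[C:8](O)=[O:6]`

N4-H4 is the bond we circle on the board, the nitrogen-hydrogen bond of `CNO`, which breaks in the opening step. With labels we write this molecule as `C[NH:4][OH:11]`. N4 carries a methyl group, H4 and the oxygen O11, and O11 carries H11. Its partner is `CC(=O)O`, with labels `O[C:8](=[O:6])[CH3:9]`. Here C8 holds a hydroxyl group, the doubly bonded O6 and the methyl carbon C9, one of whose hydrogens we call H9.

What do two such molecules offer each other? One has two hydrogens on neighbouring atoms, H4 on N4 and H11 on O11. Its partner has a double bond between C8 and O6. In step 1 H4-C8 and H11-O6 form and N4-H4 and O11-H11 break. We count round the reacting atoms, N4, H4, C8, O6, H11 and O11, and find a ring of six atoms at the saddle point.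

On the product side we draw `CN=O` and `CC(O)O`, with labels `C[N:4]=[O:11]` and `O[CH:8]([OH:6])[CH3:9]`. In the nitrogen fragment both H4 and H11 are gone, and N4-O11 rises to a double bond. In the carbon fragment C8-O6 drops to a single bond. C8 now bears the former H4, two hydroxyl groups and the methyl group, and O6 bears the former H11. The methyl group on N4 and the unlabelled hydroxyl group on C8 take no part and are drawn alike on both sides.

How high does the saddle point stand between these two drawings? All energies here are electronic energies, without zero-point or thermal corrections, at B3LYP-D3/TZVP in the gas phase; a barrier counts from the side before its step, each molecule optimised on its own. The energies are the RGD1 data set's own, at B3LYP-D3/TZVP; the set tied each saddle point to its reaction by a trained classifier and reports no path followed from any of them at a DFT level; bond orders and charges are ours, at B3LYP-D3(BJ)/def2-SVP on its geometries. The calculation finds a barrier of 40.1 kcal/mol for step 1. Beside it stands a reaction energy of 28.2 kcal/mol for step 1.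

How far has each of the four bonds come in that one picture? A word on the measures: bond orders are Wiberg bond orders in the IAO basis and charges are IAO charges, at B3LYP-D3(BJ)/def2-SVP on the data set's geometries. The optimised structure has H4-C8 at 1.33 Å and H11-O6 at 1.05 Å and N4-H4 at 1.27 Å and O11-H11 at 1.45 Å at the saddle point of step 1. The forming pair shows an H4-C8 bond order of 0.43 and an H11-O6 bond order of 0.63. The breaking pair shows an N4-H4 bond order of 0.48 and an O11-H11 bond order of 0.24. For the two bonds that change order we have an N4-O11 bond order of 1.37 and a C8-O6 bond order of 1.16.

We now stand at `CN=O` plus `CC(O)O` and look in both directions. From the products of step 1 the way back is lower than the way on: 11.8 kcal/mol back over step 1's saddle point, 58.9 kcal/mol on over step 2's.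

An atom keeps its label through the whole chain. Among like atoms of a molecule, which one carries a label on is our convention, no finding.

Now we redraw the same pair of molecules as a reactant side and ask our question of them. On the nitrogen fragment the double bond sits between N4 and O11. The partner has, on neighbouring carbons, a hydroxyl oxygen, O6 on C8, and a hydrogen, H9 on C9. In step 2 O6-N4 and H9-O11 form and C9-H9 and C8-O6 break. The reacting atoms N4, O6, C8, C9, H9 and O11 form a ring of six atoms at the saddle point.

The product side is `C=CO` and `CN(O)O`, with labels `O[CH:8]=[CH2:9]` and `C[N:4]([OH:6])[OH:11]`. In the carbon fragment C8-C9 rises to a double bond. C8 bears the former H4 and its unlabelled hydroxyl group, and C9 is a methylene end. In the nitrogen fragment N4-O11 drops to a single bond. N4 bears the methyl group and two hydroxyl groups, one built on O6 with the former H11 and one built on O11 with the former H9.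

The climb here comes out as a barrier of 58.9 kcal/mol for step 2. For the way back we note a reverse barrier of 33.0 kcal/mol for step 2, and between the two sides stands a reaction energy of 25.9 kcal/mol for step 2.

What does the ring look like in this picture? The geometry has O6-N4 at 1.84 Å and H9-O11 at 1.35 Å and C9-H9 at 1.27 Å and C8-O6 at 2.24 Å at the saddle point of step 2. The forming pair shows an O6-N4 bond order of 0.55 and an H9-O11 bond order of 0.33. The breaking pair shows a C9-H9 bond order of 0.54 and a C8-O6 bond order of 0.23. For the two bonds that change order we have an N4-O11 bond order of 1.38 and a C8-C9 bond order of 1.29.

All three sides are on the board now, and we can ask what the two steps look like laid end to end. Each step is an entry of its own in the data set; we have joined them: one entry's product side is the next entry's reactant side, and its energies in the two entries agree within 0.05 kcal/mol. Whether a molecule would take this road, the numbers do not say. What other steps lead out of these molecules? We leave that question standing and turn to the heights.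

How is a height on this road made? The products of step 1 lie 28.2 kcal/mol above the starting molecules; step 2's barrier is 58.9 kcal/mol; so its saddle point lies 87.1 kcal/mol above the starting molecules. Where is the top? The highest point of this chain is the saddle point of step 2, 87.1 kcal/mol above the starting molecules. Two measures of height stand side by side: the largest barrier is step 2's, 58.9 kcal/mol; the largest rise, 87.1 kcal/mol, runs from the starting molecules to step 2's saddle point; both end at that saddle point: judged by electronic energy, no step of this chain is called the slowest. And where does this road leave us? This chain ends 54.1 kcal/mol above the starting molecules.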